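Look with me at what sits on the reacting atoms of `C[N+:5](C)([CH2:2][CH3:1])[CH-:8][c:6]1cccc(F)c1>>[CH2:1]=[CH2:2].C[N:5](C)[CH2:8][c:6]1cccc(F)c1`: N5 carries two methyl groups, the ethyl group through C2, and C8, and C8 carries one hydrogen and the fluorinated aryl ring through C6. The step drawn here, read from left to right, is an alpha',beta elimination of a free ammonium ylide over five centres, the ylide carbon taking the beta hydrogen, giving an alkene and a tertiary amine. What stands on the left side? It is one molecule, `[CH3:1][CH2:2][N+:5](C)(C)[CH-:8][c:6]1cccc(F)c1`, with a formal positive charge on N5 and a formal negative charge on the neighbouring C8. In the ethyl group, C2 is a methylene bonded to N5, and C1 is the methyl end that holds H1. On the ring, the fluorine stands meta to C6. And the right side? It holds two molecules: ethene, `[CH2:1]=[CH2:2]`, made of C1 and C2, and the amine `C[N:5](C)[CH2:8][c:6]1cccc(F)c1`, which has no formal charge on N5 or C8. Which bond is new? H1-C8 forms: H1 passes from C1 to C8, and C8 now holds two hydrogens beside C6 and N5. Which bonds are gone? H1-C1 breaks, and C2-N5 breaks, which takes the ethyl carbons off the nitrogen. C1-C2 rises to a double bond, and you now find C1 and C2 each as a methylene. By reaction energy is meant the difference between the separate, relaxed molecules of the two sides; the energies are electronic, in the gas phase; the geometries come from B3LYP-D3(BJ)/def2-SVP and stay the same at both levels. At B3LYP-D3(BJ)/def2-SVP this step's reaction energy is -25.3 kcal/mol; at B3LYP-D3(BJ)/def2-TZVP it is -28.0 kcal/mol; that is a shift of -2.7 kcal/mol. For this class (35 counted steps), the median shift is -2.2 kcal/mol and eight of ten fall between -3.3 kcal/mol and -1.0 kcal/mol; this step is among those counted and lies inside that span. For a further step of this class, take 2.2 kcal/mol off the value at B3LYP-D3(BJ)/def2-SVP, and the result estimates that step's reaction energy at B3LYP-D3(BJ)/def2-TZVP, allowing 1.2 kcal/mol, as far as that span reaches from the median; such a margin covers the move from one level to the other and says nothing of the error left at the second; 1.2 kcal/mol of margin on a median of 2.2 kcal/mol is more than half: what carries to a further step is the direction of the shift more than its size. This step by the rule: -25.3 kcal/mol less 2.2 kcal/mol comes to -27.5 kcal/mol; the value computed at B3LYP-D3(BJ)/def2-TZVP is -28.0 kcal/mol; the two values lie 0.5 kcal/mol apart, inside the margin; the rule aside, 2.7 kcal/mol separates the value at B3LYP-D3(BJ)/def2-SVP from the value at B3LYP-D3(BJ)/def2-TZVP.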